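`CC(C)/[N:3]=[CH:6]/[O:8][C:2](C)=O`

At stake in this step are the bonds N3-C2 and O8-C2, in the reaction drawn as `CC(C)/[N:3]=[CH:6]/[O:8][C:2](C)=O>>CC(C)[N:3]([C:2](C)=O)[CH:6]=[O:8]`. N3-C2 forms and O8-C2 breaks. C2 is the carbonyl carbon of the acetyl group. On the left, C2 is bonded to O8, O8 is bonded to C6, and C6 has a double bond to N3, which carries the isopropyl group. On the right, the acetyl group is bonded to N3, so N3 ends up with three carbon neighbours: C2, C6 and the isopropyl carbon. C6-O8 rises to a double bond and C6-N3 drops to a single bond. The step drawn here, read from left to right, is a Mumm rearrangement.

As someone who makes molecules, I want to know how high the saddle point between these two structures stands. When a person quotes "the barrier", which number do they mean, and how far apart do the candidates lie?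

Energies are given in electronic energy at ωB97M-V/def2-TZVP//B3LYP-D3(BJ)/def2-SVP in the gas phase, unless something else is named, and a barrier is counted from the reactant at its lowest located minimum. For the bare electronic energy, the calculation gives a barrier of 25.5 kcal/mol in electronic energy above the reactant at its lowest located minimum at ωB97M-V/def2-TZVP//B3LYP-D3(BJ)/def2-SVP in the gas phase.

Where does the climb stand once zero-point energy is included? That treatment gives a barrier of 24.7 kcal/mol in electronic energy with zero-point energy above the reactant at its lowest located minimum at ωB97M-V/def2-TZVP//B3LYP-D3(BJ)/def2-SVP in the gas phase. Seen as a shift, going from electronic energy to electronic energy with zero-point energy at B3LYP-D3(BJ)/def2-SVP in the gas phase moves the barrier, counted from the reactant at its lowest located minimum, by 0.8 kcal/mol, which counts as about the same.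

Enthalpy is the next kind of energy, and here the step has a barrier of 24.4 kcal/mol in enthalpy above the reactant at its lowest located minimum at ωB97M-V/def2-TZVP//B3LYP-D3(BJ)/def2-SVP in the gas phase. Seen the same way, going from electronic energy to enthalpy at B3LYP-D3(BJ)/def2-SVP in the gas phase lowers the barrier, counted from the reactant at its lowest located minimum, by 1.1 kcal/mol.

The number a synthetic chemist usually asks for comes next. It is the quantity that ties a barrier to a rate: the work needed to bring one mole of reactant to the saddle point at constant temperature and pressure. The harmonic treatment gives a barrier of 25.4 kcal/mol in free energy (harmonic, 1 atm) above the reactant at its lowest located minimum at ωB97M-V/def2-TZVP//B3LYP-D3(BJ)/def2-SVP in the gas phase. As a shift, going from electronic energy to free energy (harmonic, 1 atm) at B3LYP-D3(BJ)/def2-SVP in the gas phase moves the barrier, counted from the reactant at its lowest located minimum, by 0.1 kcal/mol, which counts as about the same.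

What happens when the low modes are handled differently? Grimme's treatment gives a barrier of 25.3 kcal/mol in free energy (low modes after Grimme, 1 atm) above the reactant at its lowest located minimum at ωB97M-V/def2-TZVP//B3LYP-D3(BJ)/def2-SVP in the gas phase. Counted as a shift, going from electronic energy to free energy (low modes after Grimme, 1 atm) at B3LYP-D3(BJ)/def2-SVP in the gas phase moves the barrier, counted from the reactant at its lowest located minimum, by 0.2 kcal/mol, which counts as about the same.

The standard state is the last setting to change. The harmonic treatment then gives a barrier of 25.4 kcal/mol in free energy (harmonic, 1 M) above the reactant at its lowest located minimum at ωB97M-V/def2-TZVP//B3LYP-D3(BJ)/def2-SVP in the gas phase. Grimme's treatment of the low modes gives a barrier of 25.3 kcal/mol in free energy (low modes after Grimme, 1 M) above the reactant at its lowest located minimum at ωB97M-V/def2-TZVP//B3LYP-D3(BJ)/def2-SVP in the gas phase.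

Where does the step lead once the acetyl group has reached N3?

The step has a -19.4 kcal/mol reaction energy in electronic energy between the minima at the two ends of the path at B3LYP-D3(BJ)/def2-SVP in the gas phase.

The step has a -16.5 kcal/mol reaction energy in electronic energy between the minima at the two ends of the path at ωB97M-V/def2-TZVP//B3LYP-D3(BJ)/def2-SVP in the gas phase.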